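Which bonds have to be made and broken in `O=[C:6]([N:8]=[N+:7]=[N-:1])[C:9]1(c2cccc(Cl)c2)CC1>>[N:1]#[N:7].O=[C:6]=[N:8][C:9]1(c2cccc(Cl)c2)CC1`, and how large is the barrier of this step in two kinds of calculation?

One bond has to be made, C9-N8, and two have to be broken, C9-C6 and N8-N7. The step drawn here, read from left to right, is a Curtius rearrangement.

The reactant is an acyl azide. Its carbonyl carbon C6 carries the oxygen, the azide nitrogen N8 and the quaternary carbon C9. The azide chain runs from N8 through N7 to N1: N7 bears the formal positive charge, the terminal atom N1 bears the formal negative charge, and both links of the chain are drawn as double bonds. C9 is bonded to C6, to a benzene ring with a chlorine meta to the point of attachment, and to two methylene carbons. These two methylene carbons are bonded to each other, so C9 is a member of a three-membered ring. C9 carries no hydrogen.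

In the step, C9-C6 breaks and C9-N8 forms: C9 passes from the carbonyl carbon to the neighbouring nitrogen, taking its aryl group and its ring with it. N8-N7 breaks as well, and N7 and N1 leave as dinitrogen, a neutral molecule in which N7-N1 is a triple bond. The other product is an isocyanate: C6-N8 rises to a double bond, C6 now bears two double bonds, one to oxygen and one to N8, and N8 bears C9 through a new single bond.

Counted from the reactant at its lowest located minimum: electronic energies, gas phase, geometries from B3LYP-D3(BJ)/def2-SVP throughout. At B3LYP-D3(BJ)/def2-SVP this step's barrier is 38.3 kcal/mol, at B3LYP-D3(BJ)/def2-TZVP 32.7 kcal/mol: a move by -5.6 kcal/mol. Eight of ten of the 203 steps of its class computed alike show a move between -6.8 kcal/mol and -5.2 kcal/mol, with a median of -5.7 kcal/mol: this step lies inside that span. For a next step of this class computed alike: add the class's median to the barrier at B3LYP-D3(BJ)/def2-SVP and allow for 1.1 kcal/mol: so near the sum came to the barrier at B3LYP-D3(BJ)/def2-TZVP in eight of ten or more of these steps. For this step too the sum came within the allowance: 32.6 kcal/mol, 0.1 kcal/mol from its barrier at B3LYP-D3(BJ)/def2-TZVP.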